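What is the barrier of the step `C1CCC([c:4]2[n:7][n:6][cH:1][n:2][n:9]2)C1.CO[C:5]#[CH:3]>>CO[C:5]1=[CH:3][C@H:1]2[N:6]=[N:7][C@:4]1(C1CCCC1)[N:9]=[N:2]2`, and what margin belongs to an estimate for a further step of its class? The step drawn here, read from left to right, is a Diels-Alder reaction of an azine with an alkyne. C4 of the azine `[cH:1]1[n:6][n:7][c:4](C2CCCC2)[n:9][n:2]1` carries a cyclopentyl group, and C1, across the ring from it, carries a hydrogen. Each of these two carbons has two ring nitrogens as neighbours: N7 and N9 on C4, N6 and N2 on C1. The six-membered ring is a tetrazine, with the nitrogen pairs N6-N7 and N2-N9 on its two sides. The alkyne `[CH:3]#[C:5]OC` is methoxyacetylene: C5 carries the methoxy group, C3 carries a hydrogen, and C3-C5 is a triple bond. The labels pair the alkyne's ends with the two ring carbons: C3 goes to C1, the carbon with the hydrogen, and C5 goes to C4, the carbon with the cyclopentyl group. Two bonds form, C1-C3 and C4-C5. C3-C5 drops to a double bond. N2-N9 rises to a double bond, and N6-N7 rises to a double bond. C1-N2 drops to a single bond, as do C1-N6, N9-C4 and N7-C4. The product `CO[C:5]1=[CH:3][C@H:1]2[N:6]=[N:7][C@:4]1(C1CCCC1)[N:9]=[N:2]2` is a bicycle with C1, bearing its hydrogen, and C4, bearing the cyclopentyl group, as bridgeheads, joined by three two-atom bridges: C3-C5, N6-N7 and N2-N9. In the steps of this class two molecules meet at the saddle point; either barrier is a height above the separated molecules; energies, harmonic frequencies and geometries are from B3LYP-D3(BJ)/def2-SVP, gas phase. The zero-point energy is the vibrational energy left at absolute zero; the saddle point's share less the starting point's is added to the electronic barrier. On this step a correction of +0.9 kcal/mol links the electronic barrier, 12.8 kcal/mol, to the barrier with zero-point energy, 13.7 kcal/mol. Four in five of 182 counted steps of the class show a correction from +0.8 kcal/mol to +1.5 kcal/mol, median +1.1 kcal/mol; this step's correction lies inside that range. To estimate a further step of this class, add 1.1 kcal/mol to its electronic barrier and expect to be within 0.4 kcal/mol, as for at least four in five counted steps. For this step the sum is 13.9 kcal/mol, the computed barrier 13.7 kcal/mol: a gap of 0.2 kcal/mol, inside the margin.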